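`N#CC[C:2]1=[CH:4][C@@H:9](c2ccccc2)[N:7]=[N:1][CH2:5]1>>N#CC[C:2](/[CH:4]=[CH:9]/c1ccccc1)=[CH2:5].[N:7]#[N:1]`

`FC(F)[C:2]1=[CH:4][C@@H:9](c2ccccc2)[N:7]=[N:1][CH2:5]1>>FC(F)[C:2](/[CH:4]=[CH:9]/c1ccccc1)=[CH2:5].[N:7]#[N:1]`

Taken from left to right as drawn, each of the two reactions is a retro-Diels-Alder loss of dinitrogen from a 3,6-dihydropyridazine to a diene.

The single change between the two reactions is the group on C2: the cyanomethyl member carries a cyanomethyl group there, the difluoromethyl member a difluoromethyl group. On the left-hand side of each reaction stands one molecule, a six-membered ring with two adjacent nitrogen atoms and a phenyl group on a ring carbon. In ring order the atoms are C2, C4, C9, N7, N1 and C5, with double bonds at C4-C2 and N1-N7. On the right-hand side stand two molecules: an open-chain diene and dinitrogen. The dinitrogen holds N1 and N7. The diene holds the carbon chain C5, C2, C4, C9, with C5 as its methylene end and the phenyl group on C9. Two bonds break, C9-N7 and C5-N1, and the ring is gone. C9-C4 and C2-C5 each rise to a double bond, C4-C2 drops to a single bond, and N1-N7 is a triple bond on the right-hand side. On the left-hand side the varied group stands on C2, an atom with two bonds that change, C2-C5 and C4-C2, and next to C5, the atom at which C5-N1 breaks. On the right-hand side it stands on C2 as well, the inner diene carbon that joins the methylene end C5 to C4.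

Structures are not part of the comparison: reactants and products are those of B3LYP-D3(BJ)/def2-SVP, and so are the harmonic frequencies; only the kind of energy changes; level and medium stay B3LYP-D3(BJ)/def2-SVP and the gas phase; a difference of 1.0 kcal/mol or less is too close to call; above that, the lower reaction energy is the more negative or less positive one; either member's reaction energy is a difference between the separate, relaxed molecules of the two sides: right-hand side less left-hand side; the conditions behind a free energy are an ideal gas at 1 atm for each molecule, and 298.15 K; one molecule ends as two in both reactions: translation and rotation are gained at the cost of vibration, a gain of entropy that the free energy counts and the electronic energy does not.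

In electronic energy, -36.8 kcal/mol is computed as the reaction energy of the cyanomethyl member, -35.8 kcal/mol as that of the difluoromethyl member; the two differ by 1.0 kcal/mol: too close to call.

The reaction energies in free energy are -51.5 kcal/mol (the cyanomethyl member) and -49.9 kcal/mol (the difluoromethyl member); the difference comes to 1.6 kcal/mol, and the lower value belongs to the cyanomethyl member.

The difference, the difluoromethyl member's reaction energy less the cyanomethyl member's, is what a formal exchange would cost or give: the difluoromethyl member's reaction forwards together with the cyanomethyl member's backwards.

The cyanomethyl member's reaction energy shifts by -14.7 kcal/mol between electronic energy and free energy; the difluoromethyl member's shifts by -14.1 kcal/mol; with its sign, the difference is +1.0 kcal/mol before and +1.6 kcal/mol after the change, 0.6 kcal/mol apart.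

The count for this class covers 315 pairs built from 253 reactions: signs aside, the median is 14.8 kcal/mol for a reaction energy's shift and 0.4 kcal/mol for a difference's change, and 0.8 kcal/mol bounds the change in eight pairs out of ten; a lower member can be named in electronic energy in 240 pairs: in free energy the same member is lower in 216, the other in none, and the call is too close in 24; this pair is one of the pairs counted for the class.

On a further pair from this class, the difference in electronic energy is kept as the estimate in free energy, with 0.8 kcal/mol either way covering eight cases out of ten; the ranking is kept in 216 of 240 ranked pairs; single reaction energies are shifted at least twice as much, 14.8 kcal/mol against 0.4 kcal/mol in the median; the accuracy of the harmonic treatment is not what these counts test.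

In this pair the difference changes by 0.6 kcal/mol, within the rule's 0.8 kcal/mol; the call is too close in electronic energy; in free energy the lower reaction energy belongs to the cyanomethyl member.

How often such an estimate holds was counted on some computed cases of the class; for further cases it may hold less often.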